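`C/[C:8](=[CH:7]/[C:4](C(F)(F)F)=[O:3])[O:2][C:9](=O)c1ccc(Cl)cc1`

Notes to self: read the drawing before anything else. C8 carries the methyl group and O2, and O2 carries C9, the carbonyl carbon of a benzoate ester with a chlorine on its ring. C4 carries the trifluoromethyl group and is double-bonded to O3. C7, with its one hydrogen, links C8 and C4, and C7 shares the double bond of the chain with C8.

The step as drawn: `C/[C:8](=[CH:7]/[C:4](C(F)(F)F)=[O:3])[O:2][C:9](=O)c1ccc(Cl)cc1>>C[C:8](/[CH:7]=[C:4](/C(F)(F)F)[O:3][C:9](=O)c1ccc(Cl)cc1)=[O:2]`.

As drawn, from left to right, this step is a 1,5-shift of an acyl group between the two oxygens of an enol ester of a 1,3-dicarbonyl compound.

Across the step O3-C9 forms and O2-C9 breaks. On the drawing C8-O2 rises to a double bond and O3-C4 drops to a single bond. C4-C7 rises to a double bond and C7-C8 drops to a single bond.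

From these structures the forecaster reasoned that C9 would be a good acceptor and that the nucleophilic ketone oxygen O3 would attack it. It expected O3-C9 to change first, with a partly tetrahedral C9 building up before O2-C9 lengthened. The forecaster argued that the departure of O2 would then be assisted because O2 would become a conjugated ketone oxygen. Attack and then release should pass through one saddle in two stages. The forecaster judged that the transition state would be central. The forecaster reasoned that a tetrahedral-like saddle would set the height of the barrier.

Now the calculation. The bond orders are of Wiberg's kind, in the IAO basis and the charges are IAO charges. Energies are given in electronic energy at B3LYP-D3(BJ)/def2-SVP in the gas phase, unless something else is named, and a barrier is counted from the minimum at the reactant end of the path.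

Look at the two bonds on C9, O3-C9 and O2-C9: 50% into the stretch of the path in which the bonds change, the electronic energy at B3LYP-D3(BJ)/def2-SVP in the gas phase stands at 15.5 kcal/mol above the minimum at the reactant end of the path; O3-C9 is 1.85 Å long (bond order 0.36), O2-C9 is 1.72 Å long (0.51).

Where does the transition state lie? The transition state lies at 54% of the stretch of the path in which the bonds change.

At the top of the climb the calculation has a barrier of 16.0 kcal/mol in electronic energy above the minimum at the reactant end of the path at B3LYP-D3(BJ)/def2-SVP in the gas phase. Beside it stands a barrier of 18.0 kcal/mol in electronic energy above the minimum at the reactant end of the path at ωB97M-V/def2-TZVP//B3LYP-D3(BJ)/def2-SVP in the gas phase.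

Taking the height: the blind forecast of 29.0 kcal/mol for the barrier in electronic energy above the minimum at the reactant end of the path at B3LYP-D3(BJ)/def2-SVP in the gas phase came out 13.0 kcal/mol too high. As for where the saddle sits, the blind forecast that the transition state would be central holds: judged by how far the bond changes have come, the transition state is central. The forecast that the path would run in two stages does not hold: the path has a single stage.

And how do O3-C9 and O2-C9 run against each other? O3-C9 reaches half of its change at 57% of the stretch of the path in which the bonds change, and O2-C9 reaches half of its change at 51% of that stretch. The blind forecast that O3-C9 would change before O2-C9 along the path has the numbers leaning against it: they put O2-C9 ahead, though not by enough on every measure for a firm call.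

Next, look at C9 between O2 and O3: 98% into the stretch of the path in which the bonds change, the electronic energy at B3LYP-D3(BJ)/def2-SVP in the gas phase stands at 4.7 kcal/mol above the minimum at the reactant end of the path; O3-C9 is 1.43 Å long (bond order 0.87), O2-C9 is 2.37 Å long (0.05).

At 98% of that stretch the path is not yet at its end: the energy there lies 4.5 kcal/mol above the minimum at the product end of the path. The step has a 0.2 kcal/mol reaction energy in electronic energy between the minima at the two ends of the path at B3LYP-D3(BJ)/def2-SVP in the gas phase.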